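A: Look at `[H]/[N:7]=[C:5](/[CH:8]=[N:3]\O)[NH:2]N` going to `N[NH:2][N:3](O)[CH:8]=[C:5]=[NH:7]`. Reading the two drawings side by side, N2-N3 forms and N2-C5 breaks. The hydrazine nitrogen N2 leaves the amidine carbon C5 and lands on the oxime nitrogen N3. Which other reactions change the same bonds?

B: Before that, the bonds along the chain. What do the drawings show there?

A: C5-C8 rises to a double bond and C8-N3 drops to a single bond. N7 stays on C5, and in the product C5 carries two double bonds in a row. N2, C5, C8 and N3 make a ring of four atoms at the transition state, and N7 lies outside it.

B: Good. Now, by what are the relatives picked?

A: Here is the definition, and then the count.

The class is defined by the bonds that form, break and change their bond order (N2-N3 forms, N2-C5 breaks, and C5-C8 and C5-N7 and C8-N3 change their bond order), by one reactant molecule and by the RGD1 data set, computed anew at B3LYP-D3(BJ)/def2-SVP; nothing else is shared by rule. The numbers of the class are counted over 43 of the reactions of this class from the RGD1 data set that we have computed anew, each with a path of our own that joins its two ends.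

B: I want to know how such a card does on its own members before I lean on it. And in what terms are the energies given?

A: On the terms, barriers are counted from the minimum at the reactant end of the path; unless something else is named they are given in electronic energy, in the gas phase, at ωB97M-V/def2-TZVP//B3LYP-D3(BJ)/def2-SVP. Tested on itself, the card shows a mean absolute error of 9.7 kcal/mol for the card's own estimate of the barrier in electronic energy (the median of the other members), each member left out in turn.

B: How often does it land close?

A: By the same test, for 28% of the members the left-out estimate lies within two kcal/mol of the calculated barrier.

B: Noted. Where does the anchor itself sit?

A: The collection has a median barrier of the class of 86.4 kcal/mol in electronic energy above the minimum at the reactant end of the path. Toward the top end stands a 90th-percentile barrier of the class of 97.6 kcal/mol.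

B: And what does that yield for our hydrazine shift?

A: For this reaction, the class card's estimate of 86.5 kcal/mol for the barrier in electronic energy above the minimum at the reactant end of the path at ωB97M-V/def2-TZVP//B3LYP-D3(BJ)/def2-SVP in the gas phase, made without this reaction, came out 5.8 kcal/mol too high.

B: Give me the computed value as such.

A: The path over the saddle point has a barrier of 80.7 kcal/mol in electronic energy above the minimum at the reactant end of the path at ωB97M-V/def2-TZVP//B3LYP-D3(BJ)/def2-SVP in the gas phase. From end to end it comes with a reaction energy of 40.6 kcal/mol in electronic energy between the minima at the two ends of the path at ωB97M-V/def2-TZVP//B3LYP-D3(BJ)/def2-SVP in the gas phase.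

B: Energies done. How does the geometry of the four-atom ring compare? Start with the spread of the forming bond.

A: The set runs from a 10th-percentile N2-N3 length of 1.71 Å at the transition states of the class through a median N2-N3 length of 1.81 Å to a 90th-percentile N2-N3 length of 1.94 Å.

B: And transferred to our case?

A: For the forming bond, the class card's estimate of 1.81 Å for N2-N3 at the transition state, made without this reaction, came out 0.03 Å too short. For the breaking bond, the class card's estimate of 1.57 Å for N2-C5 at the transition state, made without this reaction, came out exactly right.

B: What are the lengths at this saddle point itself?

A: The optimised structure has 1.84 Å for N2-N3 and 1.57 Å for N2-C5 at the transition state.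

B: Lengths of two different kinds of bond do not tell me which change has come further. What measure do you use for that?

A: For that, the bond orders are of Wiberg's kind, in the IAO basis, at B3LYP-D3(BJ)/def2-SVP.

B: Then which of the two has come further, and where on the path is the saddle?

A: By that measure, N2-N3 is further along than N2-C5 at the transition state, and the saddle point is central.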